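I begin with what the forecaster could see: the two reactants, the product, the list of bonds that change. It saw no number of the calculation. I want the same view before I look further.

The reactants are `O[CH3:8]` and `[H]/N=C(/N)[N:3]=[C:6]=O`. The product is `[H]/N=C(/N)[NH:3][C:6](=O)[CH2:8]O`. I read the changes off the drawing. C8-C6 forms. N3-H8 forms. C8-H8 breaks. The reacting atoms C8, H8, N3 and C6 make a ring of four atoms at the transition state. C8 carries the hydroxyl group. N3 carries the carbon that bears the imine and amine nitrogens.

Now the forecast, step by step. The forecaster reasoned that the hydrogen has to leave a saturated carbon. It thought that this carbon-hydrogen bond is strong and almost non-polar. The forecaster concluded that the carbon would bring no nucleophilic character of its own, and that the hydrogen would bring no acidity worth counting. It expected carbanion character to build up on the carbon while the hydrogen shifts toward nitrogen. The hydroxyl group was expected to help only slightly. The nitrogen-rich substituent was expected to make the accepting nitrogen somewhat more basic, which was probably a mistake: bound through its imine carbon, this group should draw electron density from that nitrogen and make it less basic. The forecaster judged the isocyanate carbon to be a good electrophile, but it thought that this would not pay for breaking the carbon-hydrogen bond in a four-membered arrangement. The barrier should therefore stand well above those of oxygen-hydrogen additions to isocyanates, in the forecaster's view.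

On geometry, the forecaster pictured the new carbon-carbon bond as still long at the saddle point. It expected the hydrogen to sit roughly between carbon and nitrogen. On position, the forecaster argued that an energy-releasing reaction and a demanding carbon-hydrogen cleavage would balance, so that the transition state should be central.

That is the forecast. I turn to the computed side.

Bond orders (Wiberg, IAO basis) and IAO charges are ours, at B3LYP-D3(BJ)/def2-SVP on the geometries of the RGD1 data set. The saddle point and the energies are that set's own: electronic energies at B3LYP-D3/TZVP in the gas phase, each side as the set optimised it, each molecule on its own. The set assigned the saddle point to this reaction with a trained classifier, and it reports no path followed from it at a DFT level.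

I take the geometry before anything else. In the optimised saddle point I find C8-C6 at 1.90 Å at the transition state. For this carbon-carbon distance, the forecast of 2.10 Å for C8-C6 is 0.20 Å longer than the calculated value. Next the hydrogen and its new partner. The same structure has N3-H8 at 1.38 Å. The forecast of 1.40 Å for N3-H8 is 0.02 Å longer than the calculated value and counts as a hit. The bond that breaks completes the picture, with C8-H8 at 1.38 Å.

Lengths alone do not tell me how far each bond has changed. I ask the bond orders. The analysis assigns a bond order of 0.49 for C8-C6, a bond order of 0.32 for N3-H8 and a bond order of 0.32 for C8-H8. The fourth bond of the ring shows a bond order of 1.44 for N3-C6.

How far has each come? As shares of change: C8-C6 has made 51% of its change in bond order, and N3-H8 has made 35% of its change in bond order. For the breaking bond, C8-H8 has made 67% of its change in bond order. About the two bonds to H8: at the transition state, C8-H8 is further along than N3-H8. I also note a synchronicity of 0.85 at the transition state. One figure for all three: on average the three forming and breaking bonds stand at 51% of their change in bond order at the transition state. Where that places the saddle point: the blind forecast that the transition state would be central holds: this is a central transition state.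

Energies come next. The two sides of the reaction differ by a reaction energy that comes to -17.8 kcal/mol. The way back faces an 84.8 kcal/mol reverse barrier above the product. The forward direction has a barrier of 67.0 kcal/mol above the separate reactants. On that height, the blind forecast of 47.0 kcal/mol for the barrier lies 20.0 kcal/mol under the calculated value.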